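Notes to self on `C1CC([C:4]([S:1][CH2:2][CH:8]=[CH2:6])=[CH2:5])C1>>C1CC([C:4](=[S:1])[CH2:5][CH2:6][CH:8]=[CH2:2])C1`. Start with what the drawing shows. The reactant `[CH2:6]=[CH:8][CH2:2][S:1][C:4](=[CH2:5])C1CCC1` has sulfur S1 joined to two carbon pieces. On one side sits the allyl group, with C2 as the methylene on sulfur, then C8, then the terminal methylene C6. On the other side sits the vinyl carbon C4, which carries the terminal methylene C5 and a cyclobutyl ring. The cyclobutyl ring hangs on C4 alone and touches none of the other reacting atoms. In the product `[CH2:2]=[CH:8][CH2:6][CH2:5][C:4](=[S:1])C1CCC1` the cyclobutyl ring is still on C4.

The bookkeeping is quick. C5-C6 forms. S1-C2 breaks. C4-S1 rises to a double bond and C2-C8 rises to a double bond. C5-C4 drops to a single bond and C8-C6 drops to a single bond. At the transition state the reacting atoms form a ring of six atoms, and its shape is boat.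

What would one expect from the structures alone? The forecaster pictured a pericyclic shift through a single transition state, so it expected the bonds to change in one stage. The forecaster argued that a boat arrangement should cost extra compared with a chair, while it thought that the long, weak bond from sulfur to carbon should ease the rearrangement. The forecaster judged that the cyclobutyl group should matter hardly at all for the barrier. On sequence, the forecaster reasoned that the weak S1-C2 bond should already be stretched while C5-C6 would still be long, so it expected S1-C2 to change before C5-C6. The forecaster thought that the thioketone would not be strongly downhill, and it therefore expected a central transition state.

Now the path itself. Two conventions to fix up front: the level is B3LYP-D3(BJ)/def2-SVP in the gas phase and the energies are given in electronic energy, unless something else is named; a barrier is counted from the minimum at the reactant end of the path. Also, by bond order is meant the Wiberg bond order in the IAO basis.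

Near the reactant end, look at the gap between the two terminal methylenes and at the bond from sulfur to the allyl carbon: at 3% of the stretch of the path in which the bonds change the electronic energy at B3LYP-D3(BJ)/def2-SVP in the gas phase is 7.3 kcal/mol above the minimum at the reactant end of the path, with C5-C6 at 2.85 Å (bond order 0.02), S1-C2 at 1.93 Å (0.89).

Next thing to check is the top of the profile, with the same two bonds in view. There, at 52% of that stretch the energy is 22.3 kcal/mol, with C5-C6 at 2.21 Å (bond order 0.38), S1-C2 at 2.45 Å (0.40). For locating the saddle point, the transition state comes at 52% of the stretch of the path in which the bonds change. On position: the blind forecast that the transition state would be central holds: judged by how far the bond changes have come, the transition state is central.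

How do the two bonds compare in progress? At the transition state, C5-C6 is less advanced than S1-C2. For the breaking bond, S1-C2 is half changed at 45% of the stretch of the path in which the bonds change; for the forming bond, C5-C6 is half changed at 58% of that stretch. Now the sequence. The blind forecast that S1-C2 would change before C5-C6 along the path has the numbers leaning its way: they put S1-C2 ahead, though not by enough on every measure for a firm call. The forecast that the path would run in one stage holds: along the path the bonds change in one stage.

Finally the height of the climb. The path's own top corresponds to a barrier of 22.3 kcal/mol in electronic energy above the minimum at the reactant end of the path at B3LYP-D3(BJ)/def2-SVP in the gas phase. A single-point energy on the same geometries yields a barrier of 30.5 kcal/mol in electronic energy above the minimum at the reactant end of the path at ωB97M-V/def2-TZVP//B3LYP-D3(BJ)/def2-SVP in the gas phase. As for the barrier height, the blind forecast of 29.0 kcal/mol for the barrier in electronic energy above the minimum at the reactant end of the path at B3LYP-D3(BJ)/def2-SVP in the gas phase lies 6.7 kcal/mol over the calculated value.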